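Read the groups on the reacting atoms straight off the drawing: `O=C([O-])CC[S@+:4](c1nc2cc(Cl)c(Cl)cc2[nH]1)[O-:8].[CH3:5][Cl:1]>>O=C([O-])CC[S@+:4](c1nc2cc(Cl)c(Cl)cc2[nH]1)[O:8][CH3:5].[Cl-:1]`. In the chloromethane, C5 carries three hydrogens and Cl1, and nothing else. In the substrate, O8 has a formal negative charge and sits on S4, which has a formal positive charge. S4 also holds two methylene groups capped by a carboxylate, and a fused ring system with two chlorines on its benzene ring. The carboxylate has a formal negative charge as well, but the oxygen that reacts in this drawing is O8.

What happens here is a halide displacement at carbon by an anion.

The new bond O8-C5 forms, and C5-Cl1 breaks. In the product, O8 is bonded to both S4 and C5 and has no formal charge, S4 keeps its formal positive charge, and Cl1 is a chloride ion. So what I want to know is simple. How long are these two bonds at the transition state? How far has each one changed? Which partner gives up charge, and how high does the barrier lie?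

Take the lengths of the two outer structures for comparison: the chloromethane has C5-Cl1 of length 1.81 Å at the path's reactant end, and the product has O8-C5 at 1.44 Å at the path's end. The saddle point shows 1.82 Å for O8-C5 and 2.44 Å for C5-Cl1 at the transition state.

For how far each bond has changed, note that GFN2-xTB supplied charges and Wiberg bond orders. The calculation gives O8-C5 with a bond order of 0.50 at the saddle and C5-Cl1 with a bond order of 0.36. What about the sulfur-oxygen bond, drawn single on both sides? The computed structure shows S4-O8 with a bond order of 1.44.

Now the charge. The substrate has given up charge at the transition state, and the chloromethane has taken up charge at the saddle point.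

That leaves the price of the step. One convention comes in here: gas-phase free energy (1 atm, 298 K, low modes treated after Grimme) is meant, counted from the complex of the two partners, save where noted. OrbMol v2 (a neural network potential) yielded both energies and geometries. This step comes out with a 35.9 kcal/mol barrier. A single starting conformer underlies the barrier. The potential was fitted to ωB97M-V in def2-TZVPD.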